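`O[CH:4]=[O:6].N/[CH:5]=[CH:7]\O`

The ring of atoms in which the bonds change has four members at the saddle point: C4, O6, C7 and C5. C4 and O6 come from `[O:6]=[CH:4]O`, where C4 carries a hydroxy group and is double-bonded to O6. C5 and C7 come from `N/[CH:5]=[CH:7]\O`, where a double bond joins C5, which carries the amino group, to C7, which carries a hydroxy group.

Which bonds change? C5-C4 forms, and C7-O6 forms. C7-C5 drops to a single bond, and C4-O6 drops to a single bond. The product `NC1[C@H](O)O[C@H]1O` is a four-membered ring of three carbons and one oxygen.

Where were the structures found? The saddle point and the minima on both sides were optimised at B3LYP-D3(BJ)/def2-SVP, and each other level named below is a single point on those geometries. Two questions stay open: how high is the barrier at that level, and how far does the number differ at the others?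

What follows is electronic energy at B3LYP-D3(BJ)/def2-SVP in the gas phase wherever nothing else is named, with each barrier counted from the separated molecules. How high is the barrier at the level of the geometries? The calculation yields a 50.9 kcal/mol barrier in electronic energy above the separated molecules at B3LYP-D3(BJ)/def2-SVP in the gas phase.

What does B3LYP/def2-SVP give on those geometries? Here the step carries a 55.1 kcal/mol barrier in electronic energy above the separated molecules at B3LYP/def2-SVP//B3LYP-D3(BJ)/def2-SVP in the gas phase. How large is the shift? Set against B3LYP-D3(BJ)/def2-SVP, B3LYP/def2-SVP//B3LYP-D3(BJ)/def2-SVP raises the barrier, counted from the separated molecules, by 4.2 kcal/mol, both in electronic energy in the gas phase.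

One level remains. What does it give on those geometries? This single point yields a 51.2 kcal/mol barrier in electronic energy above the separated molecules at ωB97M-V/def2-TZVP//B3LYP-D3(BJ)/def2-SVP in the gas phase. And its shift? Set against B3LYP-D3(BJ)/def2-SVP, ωB97M-V/def2-TZVP//B3LYP-D3(BJ)/def2-SVP moves the barrier, counted from the separated molecules, by 0.3 kcal/mol, which counts as about the same, both in electronic energy in the gas phase.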